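`C[S:1]C.CC(=O)[CH2:8][Br:9]`

Two methyl groups sit on S1, and S1 has no formal charge. On C8 sit Br9, two hydrogens and the carbonyl carbon of a methyl ketone. Let us put the whole reaction on the board: `C[S:1]C.CC(=O)[CH2:8][Br:9]>>CC(=O)[CH2:8][S+:1](C)C.[Br-:9]`. Reading across the arrow, S1-C8 forms and C8-Br9 breaks. Two neutral molecules stand on the left and two ions on the right: the sulfur now bears a formal positive charge, and Br9 is a bromide anion. As drawn, from left to right, this step is a bimolecular alkylation of a sulfide by an alkyl halide to a sulfonium salt.

Let us hear a blind forecast before we touch any number. The forecaster reasoned that sulfur would attack C8 from the back side. It thought that the carbonyl group next to C8 would delocalise the electron density building up there and lower the barrier. It judged that bromide would leave easily. It thought that the soft sulfur lone pair would suit the soft carbon. The forecaster expected a barrier beneath that of an unactivated alkyl bromide with a sulfide. For the energy of the whole step, the forecaster reasoned that the medium would stabilise both ions strongly. It thought that the small bromide would gain the most. It expected less stabilisation for sulfonium salts than for ammonium salts. It concluded that the step should run downhill.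

Now we fix our terms. Energies are given in electronic energy at ωB97M-V/def2-TZVP//B3LYP-D3(BJ)/ma-def2-SVP (with p functions on hydrogen) in a conductor-like polarizable continuum model of acetonitrile, unless something else is named, and a barrier is counted from the separated molecules; the geometries were optimised in that medium too.

How high is the climb to the saddle point? The calculation gives a 14.2 kcal/mol barrier in electronic energy above the separated molecules at ωB97M-V/def2-TZVP//B3LYP-D3(BJ)/ma-def2-SVP (with p functions on hydrogen) in a conductor-like polarizable continuum model of acetonitrile. The blind forecast of 16.0 kcal/mol for the barrier in electronic energy above the separated molecules at ωB97M-V/def2-TZVP//B3LYP-D3(BJ)/ma-def2-SVP (with p functions on hydrogen) in a conductor-like polarizable continuum model of acetonitrile came out 1.8 kcal/mol too high, which counts as a hit.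

What happens as we leave the bare electronic energy? Zero-point energy is the vibrational energy that a molecule keeps even in its lowest state. With that term included, we have a 14.9 kcal/mol barrier in electronic energy with zero-point energy above the separated molecules at ωB97M-V/def2-TZVP//B3LYP-D3(BJ)/ma-def2-SVP (with p functions on hydrogen) in a conductor-like polarizable continuum model of acetonitrile. Enthalpy is our next stop, and there we find a 14.9 kcal/mol barrier in enthalpy above the separated molecules at ωB97M-V/def2-TZVP//B3LYP-D3(BJ)/ma-def2-SVP (with p functions on hydrogen) in a conductor-like polarizable continuum model of acetonitrile. Free energy comes next, and here we write down a 26.2 kcal/mol barrier in free energy (harmonic, 1 atm) above the separated molecules at ωB97M-V/def2-TZVP//B3LYP-D3(BJ)/ma-def2-SVP (with p functions on hydrogen) in a conductor-like polarizable continuum model of acetonitrile. We can also look at the same step on the geometry's own level. Going from electronic energy to free energy (harmonic, 1 atm) at B3LYP-D3(BJ)/ma-def2-SVP (with p functions on hydrogen) in a conductor-like polarizable continuum model of acetonitrile raises the barrier, counted from the separated molecules, by 12.0 kcal/mol. Back on our home level, switching the treatment of the low modes brings us to a 26.8 kcal/mol barrier in free energy (low modes after Grimme, 1 atm) above the separated molecules at ωB97M-V/def2-TZVP//B3LYP-D3(BJ)/ma-def2-SVP (with p functions on hydrogen) in a conductor-like polarizable continuum model of acetonitrile. Switching the standard state with the harmonic treatment, we arrive at a 24.3 kcal/mol barrier in free energy (harmonic, 1 M) above the separated molecules at ωB97M-V/def2-TZVP//B3LYP-D3(BJ)/ma-def2-SVP (with p functions on hydrogen) in a conductor-like polarizable continuum model of acetonitrile. Both switches at once leave us with a 24.9 kcal/mol barrier in free energy (low modes after Grimme, 1 M) above the separated molecules at ωB97M-V/def2-TZVP//B3LYP-D3(BJ)/ma-def2-SVP (with p functions on hydrogen) in a conductor-like polarizable continuum model of acetonitrile.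

Now we keep the same geometries and vary the level. The barrier in electronic energy above the separated molecules in a conductor-like polarizable continuum model of acetonitrile, always with the saddle point and the minima on both sides as optimised at B3LYP-D3(BJ)/ma-def2-SVP (with p functions on hydrogen), comes to 6.7 kcal/mol at B3LYP-D3(BJ)/ma-def2-SVP (with p functions on hydrogen), 6.7 kcal/mol at B3LYP-D3(BJ)/def2-TZVP, 13.0 kcal/mol at M06-2X/def2-TZVP, 9.6 kcal/mol at PBE0-D3(BJ)/def2-TZVP and 14.2 kcal/mol at ωB97M-V/def2-TZVP.

Where does the step lead? The calculation finds a reaction energy in electronic energy between the minima at the two ends of the path at ωB97M-V/def2-TZVP//B3LYP-D3(BJ)/ma-def2-SVP (with p functions on hydrogen) in a conductor-like polarizable continuum model of acetonitrile that comes to -9.5 kcal/mol. The geometry's own level shows a reaction energy in electronic energy between the minima at the two ends of the path at B3LYP-D3(BJ)/ma-def2-SVP (with p functions on hydrogen) in a conductor-like polarizable continuum model of acetonitrile that comes to -8.9 kcal/mol. The separate molecules have a reaction energy in electronic energy between the separate, relaxed molecules of the two sides at ωB97M-V/def2-TZVP//B3LYP-D3(BJ)/ma-def2-SVP (with p functions on hydrogen) in a conductor-like polarizable continuum model of acetonitrile that comes to -9.0 kcal/mol. The blind forecast of -5.0 kcal/mol for the reaction energy in electronic energy between the separate, relaxed molecules of the two sides at ωB97M-V/def2-TZVP//B3LYP-D3(BJ)/ma-def2-SVP (with p functions on hydrogen) in a conductor-like polarizable continuum model of acetonitrile came out 4.0 kcal/mol too high.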